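The bonds to be made and altered are read from the reaction as drawn, `c1ccc([N-:7][N+:2]#[CH:6])cc1.CS(=O)(=O)[C:4]#[N:8]>>CS(=O)(=O)[c:4]1[n:7](-c2ccccc2)[n:2][cH:6][n:8]1`: C6-N8 and N7-C4 form, while C6-N2 and N8-C4 stay in place with a change of order. The two reactants are `c1ccc([N-:7][N+:2]#[CH:6])cc1` and `CS(=O)(=O)[C:4]#[N:8]`, and the product is `CS(=O)(=O)[c:4]1[n:7](-c2ccccc2)[n:2][cH:6][n:8]1`. As drawn, from left to right, this step is a 1,3-dipolar cycloaddition of a nitrile imine to a nitrile. The nitrile imine is a chain of three heavy atoms, C6, N2 and N7. C6 is its carbon end, drawn with a triple bond to N2, and it carries one hydrogen. N2 is the central nitrogen, with a formal positive charge and no substituent. N7 is the nitrogen end, with a formal negative charge, and it carries the phenyl group. The nitrile is methanesulfonyl cyanide. Its carbon, C4, is bonded to the sulfur of a methylsulfonyl group, and that sulfur also bears two oxygens and a methyl group. C4 is joined by a triple bond to N8, a terminal nitrogen with no substituent. Each new bond links an end of the chain to an atom of the nitrile: C6 joins N8, and N7 joins C4. The two ends of the chain and the two atoms of the nitrile are thereby tied up, so a ring closes. The product holds a five-membered ring, a triazole, made up of three nitrogens and two carbons. Read round, that ring runs C4, N7, N2, C6, N8 and back to C4. C6-N2 is a triple bond in the drawn reactant and a ring bond in the drawn product, and N8-C4 makes the same change from nitrile to ring. The groups at the reacting atoms are carried over as they stand: the phenyl group on N7, the methylsulfonyl group on C4, the hydrogen on C6. In the product, the phenyl and methylsulfonyl groups therefore stand on neighbouring ring atoms, N7 and C4, while N2 and N8 bear no group. The formal charges of the nitrile imine are gone from the drawn product. How far have C6-N8 and N7-C4 come at the saddle point of the path that links the complex of the two molecules with the triazole? A bond's progress is the share made of its change in Wiberg bond order from end to end of the path; the energies, electronic, in the gas phase, at B3LYP-D3(BJ)/def2-SVP, count from the complex of the two partners. The step has a barrier of 5.8 kcal/mol and a reaction energy of -82.2 kcal/mol. The saddle point has C6-N8 at 2.28 Å (bond order 0.21) and N7-C4 at 2.20 Å (bond order 0.24). The 47 steps of its class, computed alike, have a median of 17% for how far the two forming bonds have come at the saddle point, and eight of ten lie between 15% and 18%; here it is 16% on the mean: this step lies at the lower edge of that span, within a point of its end. Cut in two at their median reaction energy, -78.0 kcal/mol, these steps stand so: the more downhill half has its saddle points at a median of 17%, the other half at 17%: within a point of each other: in this class the two halves do not part; this step is of the more downhill half. Its class beside two others computed alike, in the order of their median reaction energies; each gives that median and the median of how far the bonds have come at the saddle points: this step's own class, 47 steps: -78.0 kcal/mol, 17%; 190 steps of the kind a propargyl Claisen-type [3,3]-sigmatropic rearrangement to an allene: -24.2 kcal/mol, 38%; 60 steps of the kind a four-centre elimination of a hydrogen halide: +14.1 kcal/mol, 50%. In this step's class the bonds have come within 2 points of the class's median in eight of ten or more of the steps: so much to allow for on a next step of the class.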